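Let us start with what stands on the board. The reactant `COCc1c[cH:9][cH:11][cH:7][c:6]1[O:1][CH2:2][CH:3]=[CH2:8]` is a benzene ring that carries an allyloxy group on C6 and, on the neighbouring ring carbon, a methoxymethyl group. On the other side of C6 sits C7, which bears only a hydrogen. The oxygen O1 links C6 to the methylene C2, and the allyl chain runs on through C3 to the terminal methylene C8.

Now the product, `COCC1=C[CH:9]=[CH:11][C@H:7]([CH2:8][CH:3]=[CH2:2])[C:6]1=[O:1]`. The allyl group has moved to C7 and hangs there by its former terminus. So C7-C8 forms and O1-C2 breaks. Within the allyl piece, C2-C3 rises to a double bond and C3-C8 drops to a single bond. C6-O1 rises to a double bond, so we are left with a ketone, and C7 is now a stereocentre with four single bonds. At the saddle point, O1, C2, C3, C8, C7 and C6 make up a ring of six reacting atoms, in the boat shape, and the changes at C11 and C9 lie outside that ring.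

All the structures we use, saddle point and minima alike, come from one optimisation, and every other level is a single point on them. To fix our convention: what follows is electronic energy at B3LYP-D3(BJ)/def2-SVP in the gas phase wherever nothing else is named, with each barrier counted from the reactant at its lowest located minimum.

What does a change of level do to this barrier? We take the levels one at a time. To begin, in electronic energy in the gas phase, the change from B3LYP-D3(BJ)/def2-SVP to B3LYP/6-31G(d)//B3LYP-D3(BJ)/def2-SVP raises the barrier, counted from the reactant at its lowest located minimum, by 2.6 kcal/mol. Next we keep the starting method and go to the triple-zeta basis: in electronic energy in the gas phase, the change from B3LYP-D3(BJ)/def2-SVP to B3LYP-D3(BJ)/def2-TZVP//B3LYP-D3(BJ)/def2-SVP lowers the barrier, counted from the reactant at its lowest located minimum, by 1.9 kcal/mol. For the remaining level, in electronic energy in the gas phase, the change from B3LYP-D3(BJ)/def2-SVP to M06-2X/6-31G(d)//B3LYP-D3(BJ)/def2-SVP raises the barrier, counted from the reactant at its lowest located minimum, by 9.1 kcal/mol.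

How high, then, is the barrier itself in each case? Written out side by side, with the saddle point and the minima on both sides kept as optimised at B3LYP-D3(BJ)/def2-SVP, the barrier in electronic energy above the reactant at its lowest located minimum in the gas phase comes to 36.4 kcal/mol at B3LYP-D3(BJ)/def2-SVP, 39.0 kcal/mol at B3LYP/6-31G(d), 34.5 kcal/mol at B3LYP-D3(BJ)/def2-TZVP and 45.5 kcal/mol at M06-2X/6-31G(d).

And what does the step cost from minimum to minimum? For the geometry's own level we write down a reaction energy in electronic energy between the separate, relaxed molecules of the two sides at B3LYP-D3(BJ)/def2-SVP in the gas phase that comes to 8.9 kcal/mol. The next line on the board is a reaction energy in electronic energy between the separate, relaxed molecules of the two sides at B3LYP/6-31G(d)//B3LYP-D3(BJ)/def2-SVP in the gas phase that comes to 8.0 kcal/mol. Below it we note a reaction energy in electronic energy between the separate, relaxed molecules of the two sides at B3LYP-D3(BJ)/def2-TZVP//B3LYP-D3(BJ)/def2-SVP in the gas phase that comes to 7.9 kcal/mol. The final entry is a reaction energy in electronic energy between the separate, relaxed molecules of the two sides at M06-2X/6-31G(d)//B3LYP-D3(BJ)/def2-SVP in the gas phase that comes to 10.6 kcal/mol.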